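In `C=CC[N:4]=[N+:1]=[N-:3].COC(=O)OC[C:7]#[CH:8]>>C=CC[n:4]1[n:1][n:3][cH:8][c:7]1COC(=O)OC`, an allyl group sits on N4 of the azide, and a methylene group on C7 of the alkyne carries the oxygen of a methyl carbonate; C8, the other alkyne carbon, bears one hydrogen. One partner is allyl azide, a neutral molecule whose chain of three nitrogens runs N4, N1, N3, drawn with a positive formal charge on the central N1 and a negative formal charge on the terminal N3. The other partner is propargyl methyl carbonate, a terminal alkyne with C7-C8 as its triple bond and the carbonate ester at the far end of the methylene group. The two ends of the azide chain add across the alkyne: N4-C7 forms between the substituted nitrogen and the substituted carbon, and N3-C8 forms between the terminal nitrogen and the terminal carbon, while no bond breaks. The new ring is a five-membered triazole of three nitrogens and two carbons, in which N4 and C7 each keep their substituent and C8 keeps its hydrogen.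

52 reactions that we have computed ourselves make up a card (the numbers of one class's reactions, counted together) of this reaction's class: each is, as drawn, a 1,3-dipolar cycloaddition of an azide to an alkyne; all of them pair an azide with a terminal alkyne; where a reaction has more than one path, the card counts the one that bonds the substituted carbon of the alkyne to the substituted nitrogen of the azide. Among the card's reactions the group on the azide's nitrogen and the group on the methylene carbon beside a terminal triple bond change; that is all in which they differ as drawn. The setting: electronic energy, ωB97M-V/def2-TZVP//B3LYP-D3(BJ)/def2-SVP, the gas phase; a barrier is measured from the separated molecules. From 16.4 kcal/mol to 19.3 kcal/mol run the middle eight tenths of the card's barriers; the median of all is 18.0 kcal/mol. With each member left out in turn, the median of the others misses its barrier by 1.1 kcal/mol on the mean and comes within two kcal/mol for 88% of them. The estimate for this reaction is 18.0 kcal/mol: the median of the members beside it. This reaction's own calculation finds a barrier of 16.2 kcal/mol. The range of eight in ten of the card's barriers has this one under its lower end. At 1.8 kcal/mol too high, the estimate's miss is larger than the card's mean error of 1.1 kcal/mol. At the saddle point, for N4-C7 the card's middle eight tenths run from 2.20 Å to 2.25 Å, the card's estimate is 2.23 Å, the calculated length 2.24 Å; for N3-C8 the card's middle eight tenths run from 2.10 Å to 2.16 Å, the card's estimate is 2.12 Å, the calculated length 2.11 Å. N4-C7 is the longer of the two forming bonds in the card's estimate and in the calculation alike.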